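Which groups sit on or next to the reacting atoms in `Clc1ccc[n:4]c1.Clc1ccc([C:5](=[O:8])[O:3][OH:9])cc1>>Clc1ccc[n+:4]([O-:9])c1.Clc1ccc([C:5]([OH:8])=[O:3])cc1`? Two molecules stand on the left. In the first, N4 is the nitrogen of a six-membered pyridine ring, and one ring carbon lies between N4 and the carbon that bears a chlorine. N4 has no formal charge. In the second, a benzene ring bears C5 at one position and a chlorine at the position opposite. C5 is the carbon of a peroxy acid group: it is double-bonded to O8 and single-bonded to O3, O3 is joined to O9, and O9 ends in H9.

The step drawn here, read from left to right, is an oxidation of a pyridine at nitrogen to its N-oxide by a peracid.

Which bonds are new on the right, and which are gone? N4-O9 forms, and O9-O3 breaks. O9 is the atom that passes from one molecule to the other. O9-H9 breaks and H9-O8 forms, within the one molecule that holds both oxygens. C5-O8 drops to a single bond, and O3-C5 rises to a double bond.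

What are the two molecules on the right? The first is the pyridine ring with O9 bound to N4, where N4 has a formal positive charge and O9 a formal negative charge, with no net charge on the molecule. The second is a carboxylic acid on the chlorinated benzene ring. Its carbonyl oxygen is O3, the atom that was the inner oxygen of the peroxy group, and its hydroxyl oxygen is O8, the atom that was the carbonyl oxygen on the left.

Geometries, harmonic frequencies and energies are all computed at B3LYP-D3(BJ)/def2-SVP in the gas phase; the two reaction energies told here are taken between the separate, relaxed molecules of the two sides, as the product side's energy less the reactant side's; the class is one in which two molecules become two others; free energies are for ideal gases at 298.15 K, each species at 1 atm. A correction of +1.0 kcal/mol leads from this step's reaction energy of -25.5 kcal/mol in electronic energy to -24.5 kcal/mol in free energy. By itself the entropy term is +0.5 kcal/mol: no molecule is gained or lost, so little free motion is traded for vibration or back; zero-point energy and thermal enthalpy make up the other +0.5 kcal/mol of the correction. Over all 2,071 computed steps in which two molecules become two others, whatever their class, none larger than 23 non-hydrogen atoms, the median correction is +1.9 kcal/mol, four in five from +0.1 kcal/mol to +3.7 kcal/mol; so a step of no known class is estimated by its electronic reaction energy plus 1.9 kcal/mol, with 1.8 kcal/mol as the margin. A step run backwards has the opposite correction, though, so that estimate holds only for steps like those counted. In this class by itself 58 steps are counted: a median correction of +1.0 kcal/mol, with four in five from +0.8 kcal/mol to +1.7 kcal/mol; the step told here stands inside that range. With the class known, add 1.0 kcal/mol to a further step's electronic reaction energy to get the one in free energy, with a margin of 0.7 kcal/mol (how far that range reaches from its median); such a margin covers the correction alone and says nothing of how accurate either reaction energy is. On this step the coarser rule gives -23.6 kcal/mol against -24.5 kcal/mol computed: 0.9 kcal/mol apart, inside the coarser rule's margin of 1.8 kcal/mol. The class's rule on this step: -25.5 kcal/mol plus 1.0 kcal/mol gives -24.5 kcal/mol, which is the computed value to the tenth; here the class's rule comes nearer.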